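Two bonds change in `c12n[c:6]([Cl:4])nc(c1CCC2)N1c2c(cc(OC)cc2)NC(C1)=O.C[NH:1]C>>C1c2c(n[c:6]([NH+:1](C)C)nc2N2c3c(cc(cc3)OC)NC(=O)C2)CC1.[Cl-:4]`: C6-N1 forms and C6-Cl4 breaks. C6 is a ring carbon flanked by two ring nitrogens in a six-membered ring, and a five-membered carbocycle is fused to that ring. The amine nitrogen N1 carries two methyl groups and one hydrogen; in the product it bears that hydrogen as well, a positive formal charge and a bond to C6, while Cl4 stands alone as an anion. What happens here is an attack of a neutral amine at a heteroaryl carbon that bears chlorine.

How high is the saddle point of this step? Is that height one number, or does it shift with the kind of energy and with the zero of the count?

We fix the setting: gas-phase electronic energy, with barriers measured from the separated molecules, where nothing else is named. Energies and geometries are those of OrbMol v2, a neural network potential. The step then has a 15.9 kcal/mol barrier above the separate molecules, in electronic energy. The path was traced from a single initial conformer.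

The kind of energy is the first thing to vary, and the next kind available for this step is free energy. The treatment of low modes after Grimme gives each vibration an entropy between that of a harmonic oscillator and that of a free rotor, closer to the rotor the softer the vibration, while zero-point energy and enthalpy stay harmonic. In free energy (298 K, 1 atm, Grimme's treatment of low modes), the barrier from the isolated molecules lies 14.3 kcal/mol above its value in electronic energy. This places the step at a 30.2 kcal/mol barrier above the separate molecules, in free energy.

From where is the barrier counted? Beside the isolated molecules, the two partners held together in one minimum offer a zero of their own. On that zero the saddle point carries a 25.4 kcal/mol barrier above the partners' complex, in electronic energy. From the complex of the two partners the electronic barrier is 9.5 kcal/mol higher than from the separate molecules. In free energy it carries a 26.4 kcal/mol barrier above the partners' complex, in free energy.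

Last comes the product side. The step has a reaction energy of 5.4 kcal/mol between the path's two minima, with the products together as an ion pair (from the complex, not from the separated molecules), in electronic energy. The potential aims to copy ωB97M-V/def2-TZVPD. The energy of the saddle point was lowered by three tenths of a kcal/mol, a correction fitted to DFT on like steps.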